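Start with what the forecaster could see, and what was hidden. It had the two drawn molecules, the product, and the bonds that change. It had no energy, no distance and no bond order from any calculation.

Who are the two molecules? Partner A is `C=[C:1]=[CH:6][CH3:2]`, which bears C1, C2, H2 and C6, and partner B is `N=[C:9]=[NH:7]`, which bears N7 and C9. Read the drawing with me. C2 is a methyl carbon, and H2 is one of its hydrogens. C2 is joined to C6, and C6 is joined by a double bond to C1, the middle carbon of the cumulated pair of double bonds. In the other molecule C9 lies between two nitrogens, and N7 is one of them. What has to happen? C9-C1 forms, N7-H2 forms, and C2-H2 breaks. C1-C6 and C9-N7 each drop to a single bond, and C6-C2 rises to a double bond. Count the atoms involved: C2, H2, N7, C9, C1 and C6, so the reacting atoms close a ring of six.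

How did the forecaster go on from there? The forecaster pictured a single passage through that ring, with the hydrogen handed over while the carbon-carbon bond is made. The forecaster reasoned that the product's new double bond would lie next to the remaining terminal one, and that some of this gain should be felt on the way up. It reasoned that the carbon of partner B should take the new bond readily and that its nitrogen should take the hydrogen readily. The forecaster argued that neither partner carries a group that would help, and that a carbon-hydrogen bond would have to be stretched before the new bonds could pay anything back. From this balance it guessed its barrier. For the geometry the forecaster expected a carbon-carbon contact still long and a carbon-hydrogen bond clearly stretched. The forecaster thought that such a balance of partly made and partly broken bonds would put the transition state in the middle of the path.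

Now the calculation, beginning with geometry. Where does the carbon-carbon contact stand at the saddle point? The calculation gives a C9-C1 distance of 2.04 Å at the transition state, against a C9-C1 distance of 1.51 Å at the product end of the path. On this distance, the blind forecast of 2.15 Å for C9-C1 at the transition state came out 0.11 Å too long, which counts as a hit. And the bond to hydrogen that has to go? It starts from a C2-H2 distance of 1.10 Å at the reactant end of the path, and the calculation gives a C2-H2 distance of 1.27 Å at the transition state. On this distance, the forecast of 1.35 Å for C2-H2 came out 0.08 Å too long, which counts as a hit. On the receiving side of the hydrogen the calculation finds an N7-H2 distance of 1.45 Å.

What moves as the system crosses the top? The saddle point has a single imaginary frequency of 1169i cm-1. Within that motion, N7-H2 makes up 56% of the stretching of the three forming and breaking bonds in the imaginary mode, and C2-H2 makes up 40% of the stretching of the three forming and breaking bonds in the imaginary mode. For the carbon-carbon contact, C9-C1 makes up 3% of the stretching of the three forming and breaking bonds in the imaginary mode.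

How high is the top? A word on conventions comes before any energy: barriers are counted from the separated molecules; unless something else is named they are given in electronic energy, in the gas phase, at ωB97M-V/def2-TZVP//B3LYP-D3(BJ)/def2-SVP. At the level of the geometry the calculation can split the climb into parts: the 32.1 kcal/mol of electronic energy to distort partner A, the 24.2 kcal/mol of electronic energy to distort partner B and the electronic interaction energy of -23.2 kcal/mol between them add up to the barrier of 33.1 kcal/mol in electronic energy above the separated molecules at B3LYP-D3(BJ)/def2-SVP in the gas phase. The calculation then gives a barrier in electronic energy above the separated molecules at ωB97M-V/def2-TZVP//B3LYP-D3(BJ)/def2-SVP in the gas phase that comes to 41.4 kcal/mol. On the height, the blind forecast of 31.0 kcal/mol for the barrier in electronic energy above the separated molecules at ωB97M-V/def2-TZVP//B3LYP-D3(BJ)/def2-SVP in the gas phase came out 10.4 kcal/mol too low.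

One question is left for you: how far along is the change in bonding at the top? Again a convention: by bond order is meant the Wiberg bond order in the IAO basis, by charge the IAO charge, at B3LYP-D3(BJ)/def2-SVP. For the carbon-carbon bond, C9-C1 has covered 41% of the way to its product bond order at the transition state. For the two bonds to hydrogen, N7-H2 has covered 36% of the way to its product bond order, and C2-H2 has covered 42% of the way to its product bond order. Over all of them, the three forming and breaking bonds have made 40% of their change in bond order on average. On the place of the saddle point along the path, the blind forecast that the transition state would be central does not hold: the saddle point is early.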